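In `CC(=O)N(C)[C@H]1C[C@H:9]2[N:5]=[N:8][C@:7]1(C)[N:4]=[N:2]2>>CC(=O)N(C)[C@H]1C[CH:9]=[N:5][N:8]=[C:7]1C.[N:2]#[N:4]`, the reacting carbon C7 carries a methyl group and the reacting carbon C9 a single hydrogen. Next to C7 stands a ring carbon with one hydrogen and an amide nitrogen, which itself bears a methyl group and an acetyl group; next to C9 stands a methylene group, and these two carbons are bonded to each other. C7 and C9 are joined by three links: the carbon pair just named, the pair N8 and N5, drawn with a double bond between them, and the pair N4 and N2, drawn the same way, with N4 on C7 and N2 on C9. The reaction removes the link through N4 and N2: C7-N4 breaks and N2-C9 breaks, and N4 and N2 leave as a molecule of dinitrogen, with a triple bond between them. On the remaining nitrogen link, N5-N8 drops to a single bond, while C7-N8 rises to a double bond at the carbon with the methyl group and C9-N5 rises to a double bond at the carbon with the hydrogen. The new organic molecule has one six-membered ring, with its two nitrogens adjacent.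

49 reactions that we have computed ourselves make up a card (a summary in numbers, counted over reactions of one class) of this reaction's class: each is, as drawn, a retro-Diels-Alder loss of dinitrogen from the bridged adduct of an azine and an alkene or allene; they all start from the adduct of 3-methyl-1,2,4,5-tetrazine, pyridazine or a 1,2,4-triazine, and a monosubstituted alkene, an (E)-1,2-disubstituted alkene, a 1,1-disubstituted or trisubstituted alkene, or a cyclopropene; in all they have 14 to 17 non-hydrogen atoms. Electronic energies throughout, at ωB97M-V/def2-TZVP//B3LYP-D3(BJ)/def2-SVP in the gas phase; barriers are measured from the minimum at the reactant end of the path. From 9.3 kcal/mol to 12.3 kcal/mol run the middle eight tenths of the card's barriers; the median of all is 11.2 kcal/mol. With each member left out in turn, the median of the others misses its barrier by 1.3 kcal/mol on the mean and comes within two kcal/mol for 88% of them. The estimate for this reaction is 10.9 kcal/mol: the median of the members beside it. This reaction's own calculation finds a barrier of 11.8 kcal/mol. Of the card's barriers eight in ten fill a range, and this one lies inside it. By 0.9 kcal/mol the estimate is too low: a miss smaller than the card's mean error, 1.3 kcal/mol. Of the two breaking bonds the card counts, in each reaction, the shorter and the longer; at the saddle point, in eight of ten of the card's reactions the shorter breaking bond (N2-C9 here) measures between 1.77 Å and 1.82 Å; the card's estimate is 1.80 Å, the calculated length 1.81 Å; in eight of ten of the card's reactions the longer breaking bond (C7-N4 here) measures between 1.81 Å and 1.86 Å; the card's estimate is 1.83 Å, the calculated length 1.82 Å.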